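`Fc1ccc([C:8]([CH2:7][O:2][CH:4]=[CH2:5])=[CH2:1])cc1`

Two bonds carry this step: C5-C1 forms and O2-C7 breaks. The starting material is `[CH2:5]=[CH:4][O:2][CH2:7][C:8](=[CH2:1])c1ccc(F)cc1`, an allyl vinyl ether with a fluorophenyl ring on C8. Reading along the chain, C1 is double-bonded to C8, C8 holds the methylene C7, C7 is bonded to O2, O2 to C4, and C4 is double-bonded to the terminal C5. Joining the two ends and letting go of the middle bond moves the double bonds along. C4-O2 rises to a double bond and C7-C8 rises to a double bond. C5-C4 drops to a single bond and C8-C1 drops to a single bond. The result is the aldehyde `[CH2:7]=[C:8]([CH2:1][CH2:5][CH:4]=[O:2])c1ccc(F)cc1`, with the aryl-bearing alkene now ending at C7.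

At the saddle point the reacting atoms C1, C8, C7, O2, C4 and C5 form a ring of six atoms in a chair shape. That geometry, like the minima on both sides, was optimised at B3LYP-D3(BJ)/def2-SVP; the other levels are single points on those same structures.

What a synthetic chemist wants from this is a barrier height, and any barrier comes with a level attached. How much does the number for this one saddle point depend on the level chosen? To fix the terms, barriers are counted from the reactant at its lowest located minimum; unless something else is named they are given in electronic energy, in the gas phase, at B3LYP-D3(BJ)/def2-SVP.

The shifts come before the heights. Keeping the method and changing the basis set, in electronic energy in the gas phase, the change from B3LYP-D3(BJ)/def2-SVP to B3LYP-D3(BJ)/def2-TZVP//B3LYP-D3(BJ)/def2-SVP lowers the barrier, counted from the reactant at its lowest located minimum, by 1.1 kcal/mol. Turning to the next level, in electronic energy in the gas phase, the change from B3LYP-D3(BJ)/def2-SVP to M06-2X/6-31G(d)//B3LYP-D3(BJ)/def2-SVP raises the barrier, counted from the reactant at its lowest located minimum, by 4.7 kcal/mol. For the remaining one, in electronic energy in the gas phase, the change from B3LYP-D3(BJ)/def2-SVP to ωB97X-D/def2-SVP//B3LYP-D3(BJ)/def2-SVP raises the barrier, counted from the reactant at its lowest located minimum, by 6.1 kcal/mol.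

How high is the barrier itself in each case? Taken in that order, on the geometries optimised at B3LYP-D3(BJ)/def2-SVP, the saddle point's and those of the minima on both sides, the barrier in electronic energy above the reactant at its lowest located minimum in the gas phase comes to 26.2 kcal/mol at B3LYP-D3(BJ)/def2-SVP, 25.0 kcal/mol at B3LYP-D3(BJ)/def2-TZVP, 30.9 kcal/mol at M06-2X/6-31G(d) and 32.2 kcal/mol at ωB97X-D/def2-SVP.

What does the rearrangement give back once the aldehyde is made? The geometry's own level yields a reaction energy in electronic energy between the separate, relaxed molecules of the two sides at B3LYP-D3(BJ)/def2-SVP in the gas phase that comes to -17.8 kcal/mol. With the bigger basis set the calculation has a reaction energy in electronic energy between the separate, relaxed molecules of the two sides at B3LYP-D3(BJ)/def2-TZVP//B3LYP-D3(BJ)/def2-SVP in the gas phase that comes to -17.7 kcal/mol. Next stands a reaction energy in electronic energy between the separate, relaxed molecules of the two sides at M06-2X/6-31G(d)//B3LYP-D3(BJ)/def2-SVP in the gas phase that comes to -17.2 kcal/mol. The list closes with a reaction energy in electronic energy between the separate, relaxed molecules of the two sides at ωB97X-D/def2-SVP//B3LYP-D3(BJ)/def2-SVP in the gas phase that comes to -19.9 kcal/mol.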